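Exam question: which bonds have to be made and broken in `O[N:8]=[CH2:3].C/[CH:4]=[CH:2]\C>>C[C@@H:4]1[CH2:3][N:8](O)[C@@H:2]1C`, and what barrier does this step carry? In this step a carbon-carbon bond forms, a carbon-nitrogen bond forms, a carbon-carbon double bond becomes a single bond and a carbon-nitrogen double bond becomes a single bond; the steps of its class, steps that start from two molecules, taken from a public data set and computed anew, all share this pattern of bonds between the same elements. In the steps of one class the same bonds change and the same ones share an atom; the members have at most 10 non-hydrogen atoms.

Answer: C4-C3 and C2-N8 are the two bonds to be made, and no bond is broken outright; C2-C4 drops to a single bond, and C3-N8 drops to a single bond. In `[CH2:3]=[N:8]O`, the oxime of formaldehyde, C3 is a methylene carbon with two hydrogens and a double bond to N8, and N8 carries a hydroxyl group as its other substituent. In `C/[CH:4]=[CH:2]\C`, a butene drawn cis, C2 and C4 are the two alkene carbons, each bearing one methyl group and one hydrogen. At the saddle point the reacting atoms C2, C3, C4 and N8 form a ring of four atoms. The product `C[C@@H:4]1[CH2:3][N:8](O)[C@@H:2]1C` is an azetidine, and what is new in it is a four-membered ring of one nitrogen and three carbons: N8 now bears the hydroxyl group and two ring carbons, C3 is a ring methylene between C4 and N8, and C2 and C4 are stereocentres, drawn with their methyl groups cis.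

Both barriers count from the separated molecules, at B3LYP-D3(BJ)/def2-SVP, with geometries and harmonic frequencies of that level, as ideal gases at 298.15 K and 1 atm each; in this class two molecules meet at the saddle point. The Gibbs free energy of activation is the electronic barrier plus the changes in zero-point energy and thermal enthalpy, plus the entropy term, which is minus the temperature times the change in entropy. This step has an electronic barrier of 67.5 kcal/mol; in free energy it stands at 79.6 kcal/mol: a correction of +12.1 kcal/mol. By itself the entropy term is +12.3 kcal/mol: two molecules that moved freely are one unit at the saddle point, and that motion is now vibration. In the 82 steps counted for this class the median correction is +13.4 kcal/mol, four in five from +12.1 kcal/mol to +14.4 kcal/mol; this step's correction lies at the lower end of that range. To estimate a further step of this class, add 13.4 kcal/mol to its electronic barrier and expect to be within 1.3 kcal/mol, as for at least four in five counted steps. This step's own sum, 80.9 kcal/mol, misses the computed 79.6 kcal/mol by 1.3 kcal/mol: inside the margin.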